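Which bonds have to be made and broken in `C1CC1[N+:4](=[CH2:3])[O-:9].C/[N:6]=[CH:1]/CC(F)(F)F>>C[N:6]1[O:9][N:4](C2CC2)[CH2:3][C@@H:1]1CC(F)(F)F`, and how high is the barrier of this step? The step drawn here, read from left to right, is a 1,3-dipolar cycloaddition of a nitrone to an imine. This way round is one of two ways in which these two partners could add; calculation alone does not settle which way such partners take in an experiment. The bonds to be made are C3-C1 and O9-N6, and neither partner has to lose a bond entirely: C3-N4 drops to a single bond, and C1-N6 drops to a single bond. The nitrone `[CH2:3]=[N+:4]([O-:9])C1CC1` brings C3, a methylene end, doubly bonded to N4; N4 carries the cyclopropyl group and the formal positive charge, and O9, singly bonded to N4, carries the formal negative charge. The imine `C/[N:6]=[CH:1]/CC(F)(F)F` brings C1 doubly bonded to N6; N6 carries a methyl group, and C1 carries one hydrogen and a methylene linked to the trifluoromethyl group. At the saddle point the reacting atoms form a ring of five atoms, and the shape is endo. In the product `C[N:6]1[O:9][N:4](C2CC2)[CH2:3][C@@H:1]1CC(F)(F)F`, a new ring of five atoms holds N6, O9, N4, C3 and C1, the formal charges are gone, and C1 is a stereocentre. The geometries come from B3LYP-D3(BJ)/def2-SVP; the barriers, electronic energies in the gas phase, count from the separated molecules. The barrier of this step: 22.2 kcal/mol at B3LYP-D3(BJ)/def2-SVP; 28.2 kcal/mol at ωB97M-V/def2-TZVP; the move, +6.0 kcal/mol. The moves of 65 steps computed alike in its class have the median +3.3 kcal/mol; between +2.1 kcal/mol and +4.5 kcal/mol fall eight of ten moves: this step lies over the upper end of that span. For a next step computed alike, put the ωB97M-V/def2-TZVP barrier at the B3LYP-D3(BJ)/def2-SVP barrier plus the class's median, allowance 1.2 kcal/mol: the sum lay that near in eight of ten or more of the steps counted. If nothing is added, this step's barrier at B3LYP-D3(BJ)/def2-SVP is 6.0 kcal/mol off the one at ωB97M-V/def2-TZVP; the class's median added gives a sum of 25.5 kcal/mol, 2.7 kcal/mol away: outside the allowance. This step is not among the 65 steps counted.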